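What can be read off the drawings before any number is asked for? The hydroxy member is `C=[C:6](O)[C:9](=O)/[C:3](C)=[CH:2]\O`, the amino member `C=[C:6](O)[C:9](=O)/[C:3](C)=[CH:2]\N`. In each reactant the carbonyl carbon C9 is bonded to C6 on one side and to C3 on the other. C6 bears a hydroxy group and a terminal methylene group, and C3 bears a methyl group. C3 is drawn with a double bond to C2, and C2 carries one hydrogen and the group that varies. That group therefore sits directly on an atom that gains a bond. Set beside the products `C=[C:6](O)[C@H:2](O)[C:3](C)=[C:9]=O` and `C=[C:6](O)[CH:2](N)[C:3](C)=[C:9]=O`, the change is the same in both: C6-C2 forms and C9-C6 breaks. The four reacting atoms C6, C9, C3 and C2 make a ring of four at the saddle point.

What would one expect from the swap alone? The forecaster reasoned that the amino group would push electron density toward C2 more strongly than the hydroxy group would. It reasoned that this should stabilise the positive character on the three-carbon fragment as C6 detaches from C9. The forecaster also thought that the hydroxy hydrogen would hold on to the carbonyl oxygen more firmly than an amino hydrogen would, and that this contact would have to be given up. Both arguments should, in the forecaster's view, point the same way.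

What has to be fixed before an energy means anything? The convention: barriers are counted from the reactant as the data set optimised it on its own; unless something else is named they are given in electronic energy, in the gas phase, at B3LYP-D3/TZVP. The energies are the RGD1 data set's own, at B3LYP-D3/TZVP; the set assigned each saddle point to its reaction with a trained classifier and reports no path followed from any of them at a DFT level; bond orders and charges are ours, at B3LYP-D3(BJ)/def2-SVP on the data set's geometries. With that in place, the calculation gives the difference: the barrier in electronic energy at B3LYP-D3/TZVP in the gas phase (above the reactant as the data set optimised it on its own) of the hydroxy member lies 3.0 kcal/mol above that of the amino member. On which member it is: the blind forecast that the amino member would have the lower barrier holds: the barrier in electronic energy at B3LYP-D3/TZVP in the gas phase (above the reactant as the data set optimised it on its own) for the hydroxy member, 66.6 kcal/mol, is higher than that for the amino member, 63.6 kcal/mol. On the size of the gap: the blind forecast of 4.0 kcal/mol for the gap by which the amino member would lie below the other, both barriers taken in electronic energy at B3LYP-D3/TZVP in the gas phase (above the reactant as the data set optimised it on its own), came out 1.0 kcal/mol too large, which counts as a hit.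

Where does each step come out in energy? The calculation finds that the reaction energy in electronic energy at B3LYP-D3/TZVP in the gas phase (between the molecules of the two sides, each as the data set optimised it on its own) for the amino member, 17.1 kcal/mol, is higher than that for the hydroxy member, 15.7 kcal/mol.

Now the two saddle points, bond by bond. The varied group stands on C2. The bond to ask about next is C6-C2, and the calculation finds that C6-C2 at the transition state of the amino member, 1.94 Å, is longer than that bond at the transition state of the hydroxy member, 1.89 Å. Within the hydroxy member, C9-C6 at the transition state of the hydroxy member, 1.77 Å, is shorter than C6-C2, 1.89 Å; within the amino member, C9-C6 at the transition state of the amino member, 1.86 Å, is shorter than C6-C2, 1.94 Å. On position, the transition state is central in both members.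

What charge sits on the reacting atoms? A definition is needed here: by bond order is meant the Wiberg bond order in the IAO basis, by charge the IAO charge, at B3LYP-D3(BJ)/def2-SVP on the data set's geometries. On the substituted carbon the calculation finds that the charge on C2 at the transition state of the amino member, 0.07 e, is more negative than that at the transition state of the hydroxy member, 0.15 e. On the migrating carbon, the charge on C6 at the transition state of the hydroxy member, 0.13 e, is more positive than that at the transition state of the amino member, 0.10 e. On the carbonyl carbon, the charge on C9 at the transition state of the amino member, 0.32 e, and that at the transition state of the hydroxy member, 0.32 e, are about the same.

And the breaking bond at the transition state? In this pair the lower barrier in electronic energy at B3LYP-D3/TZVP in the gas phase goes with the longer C9-C6 distance at the transition state.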